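Bonds to track in `CCOC(=O)c1ccc[c:7]([O:6][C:5](SC)=[S:9])c1>>CCOC(=O)c1ccc[c:7]([S:9][C:5](SC)=[O:6])c1`: C7-S9 forms and C7-O6 breaks. The step drawn here, read from left to right, is a 1,3 shift of an aryl group from oxygen to sulfur in O-aryl thiono compounds. Reading the drawing: C7 is a ring carbon, and the ester group stands meta to it on the same ring. O6 links C7 to C5. C5 also carries S9, double-bonded in the reactant, and a methylthio group that stays put on both sides of the arrow. The ring carbon therefore moves between two atoms attached to the same centre, C5. In the same step O6-C5 rises to a double bond and C5-S9 drops to a single bond, as the product drawing shows.

Open points, for when I come back to this. How far from C7 are O6 and S9 at the saddle point? How much of each bond change has happened there? Does one bond at C7 run ahead of the other? Where does the transition state lie between reactant and product? How does charge shift among C7, O6 and S9? How high is the climb, and where does the step end?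

Convention for everything below: the charges are IAO charges and the bond orders are of Wiberg's kind, in the IAO basis, at B3LYP-D3(BJ)/def2-SVP.

Start with the geometry. The calculation has a C7-O6 distance of 1.39 Å at the reactant end of the path and a C7-S9 distance of 1.78 Å at the product end of the path. In between, the optimised saddle point has 2.31 Å for C7-S9 and 1.86 Å for C7-O6 at the transition state. In terms of bond order, that structure has C7-S9 with a bond order of 0.52 and C7-O6 with a bond order of 0.42. Around C5, the same structure has O6-C5 with a bond order of 1.42 and C5-S9 with a bond order of 1.32.

Now progress. C7-S9 stands at 51% of its change in bond order, and C7-O6 stands at 55% of its change in bond order. Comparing the pair, C7-O6 and C7-S9 are about equally far along at the transition state. As for its place on the path, the transition state is central, and the path has a single stage.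

Next, the charges, atom by atom. The calculation places a charge of -0.29 e on O6 at the reactant end of the path and a charge of -0.37 e on O6 at the transition state. The sulfur partner has a charge of -0.15 e on S9 at the reactant end of the path and a charge of -0.04 e on S9 at the transition state. The migrating carbon has a charge of 0.20 e on C7 at the reactant end of the path and a charge of 0.16 e on C7 at the transition state.

Now the energies. Energies are given in electronic energy at M06-2X/def2-TZVP//B3LYP-D3(BJ)/def2-SVP in the gas phase and a barrier is counted from the reactant at its lowest located minimum, unless something else is named. The climb to the saddle point comes out as a barrier of 44.0 kcal/mol above the reactant at its lowest located minimum, in electronic energy at M06-2X/def2-TZVP//B3LYP-D3(BJ)/def2-SVP in the gas phase. The step ends with a reaction energy of -13.7 kcal/mol between the reactant and the product, each at its lowest located minimum, in electronic energy at M06-2X/def2-TZVP//B3LYP-D3(BJ)/def2-SVP in the gas phase.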